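The bonds to settle in `C[SiH:3](C)[C@H:8]1[CH:4]=[CH:2][CH:6]=[C:5]1c1ccoc1>>C[SiH:3](C)[C@@:5]1(c2ccoc2)[CH:8]=[CH:4][CH:2]=[CH:6]1` are these: Si3-C5 forms and Si3-C8 breaks. The dimethylsilyl group leaves C8 and lands on C5, the ring carbon that carries the furan ring. I count the carbocycle: C8, C4, C2, C6, C5, five carbons, with C5 and C8 as neighbours. The double bonds have to move as well. C8-C4 rises to a double bond, and C6-C2 rises to a double bond. C5-C6 drops to a single bond, and C2-C4 drops to a single bond. The step drawn here, read from left to right, is a [1,5]-sigmatropic shift of a silyl group around a cyclopentadiene ring.

Now I fix the ground I stand on. The saddle point and the minima on both sides were optimised at B3LYP-D3(BJ)/def2-SVP, and every other level here is a single point on those geometries. Three questions are open. How high is the barrier at each level? What is the reaction energy at each level? How far does each level stand from the geometry's own number?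

What follows is electronic energy at B3LYP-D3(BJ)/def2-SVP in the gas phase wherever nothing else is named, with each barrier counted from the reactant at its lowest located minimum. I start from a barrier of 18.1 kcal/mol in electronic energy above the reactant at its lowest located minimum at B3LYP-D3(BJ)/def2-SVP in the gas phase. Now the other levels, one at a time. The first single point carries a barrier of 19.5 kcal/mol in electronic energy above the reactant at its lowest located minimum at B3LYP/6-31G(d)//B3LYP-D3(BJ)/def2-SVP in the gas phase. I move to the next and write down a barrier of 18.1 kcal/mol in electronic energy above the reactant at its lowest located minimum at B3LYP-D3(BJ)/def2-TZVP//B3LYP-D3(BJ)/def2-SVP in the gas phase. Then I take a barrier of 15.7 kcal/mol in electronic energy above the reactant at its lowest located minimum at PBE0-D3(BJ)/def2-SVP//B3LYP-D3(BJ)/def2-SVP in the gas phase. The last one has a barrier of 15.3 kcal/mol in electronic energy above the reactant at its lowest located minimum at M06-2X/6-311+G(d,p)//B3LYP-D3(BJ)/def2-SVP in the gas phase.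

Now the product side of the step. I start again from the geometry's own level, with a reaction energy in electronic energy between the separate, relaxed molecules of the two sides at B3LYP-D3(BJ)/def2-SVP in the gas phase that comes to 7.2 kcal/mol. In the same order, I note a reaction energy in electronic energy between the separate, relaxed molecules of the two sides at B3LYP/6-31G(d)//B3LYP-D3(BJ)/def2-SVP in the gas phase that comes to 8.3 kcal/mol. Next I have a reaction energy in electronic energy between the separate, relaxed molecules of the two sides at B3LYP-D3(BJ)/def2-TZVP//B3LYP-D3(BJ)/def2-SVP in the gas phase that comes to 6.9 kcal/mol. Then comes a reaction energy in electronic energy between the separate, relaxed molecules of the two sides at PBE0-D3(BJ)/def2-SVP//B3LYP-D3(BJ)/def2-SVP in the gas phase that comes to 6.8 kcal/mol. I close this list with a reaction energy in electronic energy between the separate, relaxed molecules of the two sides at M06-2X/6-311+G(d,p)//B3LYP-D3(BJ)/def2-SVP in the gas phase that comes to 5.2 kcal/mol.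

That leaves the third question, and I keep the same order of levels for it. Set against B3LYP-D3(BJ)/def2-SVP, B3LYP/6-31G(d)//B3LYP-D3(BJ)/def2-SVP raises the barrier, counted from the reactant at its lowest located minimum, by 1.4 kcal/mol, both in electronic energy in the gas phase. I go to the next level. Set against B3LYP-D3(BJ)/def2-SVP, B3LYP-D3(BJ)/def2-TZVP//B3LYP-D3(BJ)/def2-SVP moves the barrier, counted from the reactant at its lowest located minimum, by 0.0 kcal/mol, which counts as about the same, both in electronic energy in the gas phase. Now the third single point. Set against B3LYP-D3(BJ)/def2-SVP, PBE0-D3(BJ)/def2-SVP//B3LYP-D3(BJ)/def2-SVP lowers the barrier, counted from the reactant at its lowest located minimum, by 2.4 kcal/mol, both in electronic energy in the gas phase. One level remains. Set against B3LYP-D3(BJ)/def2-SVP, M06-2X/6-311+G(d,p)//B3LYP-D3(BJ)/def2-SVP lowers the barrier, counted from the reactant at its lowest located minimum, by 2.8 kcal/mol, both in electronic energy in the gas phase.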